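Consider the step `C=[C:3](C)[CH:4](O)[CH2:1][N:7](C)C>>O[CH:4]=[CH2:1].C=[C:3](C)[N:7](C)C`, in which one molecule gives two. How high is the barrier, and what is the reaction energy? The answer is wanted in the following convention. The RGD1 data set gives the saddle point and the energies: electronic energies at B3LYP-D3/TZVP in the gas phase, each side as the set optimised it, each molecule on its own. Ours, on the set's geometries, are the bond orders (Wiberg, IAO basis) and the IAO charges, at B3LYP-D3(BJ)/def2-SVP. The set assigned the saddle point to this reaction with a trained classifier, and it reports no path followed from it at a DFT level.

Which bonds change? In the reactant `C=[C:3](C)[CH:4](O)[CH2:1][N:7](C)C`, C4 carries the hydroxyl group and is bonded both to the alkenyl carbon C3 and to the methylene carbon C1, which in turn holds the dimethylamino nitrogen N7. In the products, C3 is bonded to N7 in `C=[C:3](C)[N:7](C)C`, while C4 and C1 stand alone as the two carbons of `O[CH:4]=[CH2:1]`. So N7-C3 forms, C4-C3 breaks and C1-N7 breaks. C4-C1, drawn single in the reactant, rises to a double bond.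

What shape does the transition state have? The four atoms C3, C4, C1 and N7 are joined in a chain in the reactant, and the new bond joins the two outer atoms of that chain. At the saddle point the reacting atoms form a ring of four atoms.

How close are the atoms in that ring? The optimised saddle point has 1.54 Å for N7-C3 and 2.04 Å for C4-C3 and 1.82 Å for C1-N7 at the transition state.

How far has each bond changed there? For the new bond, N7-C3 has made 78% of its change in bond order. For the two breaking bonds, C4-C3 has made 58% of its change in bond order, and C1-N7 has made 44% of its change in bond order. The bond between the two carbons of the enol shows a bond order of 1.22 for C4-C1.

Where does the saddle point lie between the two sides? Computed over these bonds, the three forming and breaking bonds have made 60% of their change in bond order on average, and this is a late transition state.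

How high is the climb? The calculation finds a 77.1 kcal/mol barrier above the reactant.

What does the exchange of bonds cost overall? The two products come out with a 17.2 kcal/mol reaction energy.

And the way back? The reverse reaction has a reverse barrier above the separate products that comes to 59.9 kcal/mol.

In short: a barrier of 77.1 kcal/mol above the reactant at B3LYP-D3/TZVP; a reaction energy of 17.2 kcal/mol at B3LYP-D3/TZVP.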